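Before anything is claimed, look at what is drawn. The reactant `CC(C)(C)O[C:9]1=[CH:8][C:2](=O)[C:6]1(C)C` is a four-membered ring with one double bond and one carbonyl group. Its ring atoms are C2, C6, C9 and C8. C2 is the carbonyl carbon. C6 is joined to C2 and C9 and bears two methyl groups. C9 bears a tert-butoxy group through an oxygen atom. C8 bears a single hydrogen, and the ring double bond joins it to C9.

What must happen to these atoms? The step as drawn is `CC(C)(C)O[C:9]1=[CH:8][C:2](=O)[C:6]1(C)C>>CC(C)(C)O[C:9]([CH:8]=[C:2]=O)=[C:6](C)C`. The step drawn here, read from left to right, is an electrocyclic ring opening of a cyclobutenone to a vinylketene. Reading the two sides against each other, one bond breaks: C2-C6. C2-C8 rises to a double bond, so C2 ends with double bonds to C8 and to its oxygen. C9-C6 rises to a double bond, and C8-C9 drops to a single bond. The tert-butoxy group stays on C9, and the two methyl groups stay on C6.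

The drawing says nothing about what this costs, or where the atoms stand at the top of the climb. For those questions there is at first only an estimate to weigh. From the structures one would expect the opening of the four-membered ring to pay for much of the cleavage. The forecaster argued that the oxygen lone pair of the tert-butoxy group would push electron density through C9 and C8 toward C2. It reasoned that this push should lower the saddle point somewhat. The forecaster guessed a height for the barrier from those effects. The forecaster mistakenly counted the carbonyl group as lost, though C2 keeps its double bond to oxygen, and judged that the gain from opening the ring would roughly balance that supposed loss and the making of a less stable ketene. It concluded that the reaction should be close to thermoneutral, and that the transition state should sit midway along the bond breaking. The forecaster pictured a single event with one saddle point and no intermediate, so the path should run in one stage.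

Each of these claims needs a number. Three things have to be known: how high the top stands, where it lies, and whether anything interrupts the path.

First, the ground rules for the numbers. Unless something else is named, an energy here is an electronic energy at B3LYP-D3(BJ)/def2-SVP in the gas phase, and a barrier is counted from the minimum at the reactant end of the path. The charges are IAO charges and the bond orders are of Wiberg's kind, in the IAO basis.

Now the path itself. Where does C2-C6 stand near the start? At 4% of the stretch of the path in which the bonds change the electronic energy at B3LYP-D3(BJ)/def2-SVP in the gas phase is 13.7 kcal/mol above the minimum at the reactant end of the path, with C2-C6 at 1.65 Å (bond order 0.82).

How high is the top of the climb? The climb comes out as a 27.4 kcal/mol barrier in electronic energy above the minimum at the reactant end of the path at B3LYP-D3(BJ)/def2-SVP in the gas phase. Beside it stands a 31.7 kcal/mol barrier in electronic energy above the minimum at the reactant end of the path at ωB97M-V/def2-TZVP//B3LYP-D3(BJ)/def2-SVP in the gas phase. On the height, the blind forecast of 29.0 kcal/mol for the barrier in electronic energy above the minimum at the reactant end of the path at B3LYP-D3(BJ)/def2-SVP in the gas phase lies 1.6 kcal/mol over the calculated value and counts as a hit.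

Where along the stretch does that top lie, and how far has the breaking bond changed by then? The transition state lies at 50% of the stretch of the path in which the bonds change. For the breaking bond, C2-C6 is half changed at 42% of that stretch. As for its place on the path, the blind forecast that the transition state would be central does not hold: judged by how far the bond changes have come, the transition state is late.

Does anything interrupt the path between its two ends? The forecast that the path would run in one stage holds: the path runs in one stage.

C2-C6 is again the thing to look at, now at the close of the stretch. At 99% of the stretch of the path in which the bonds change the electronic energy at B3LYP-D3(BJ)/def2-SVP in the gas phase is 19.3 kcal/mol above the minimum at the reactant end of the path, with C2-C6 at 2.63 Å (bond order 0.09). At 99% of that stretch the path is not yet at its end: the energy there lies 12.7 kcal/mol above the minimum at the product end of the path. The calculation gives a reaction energy of 6.6 kcal/mol in electronic energy between the minima at the two ends of the path at B3LYP-D3(BJ)/def2-SVP in the gas phase. At this level, and between these minima, the reaction is more uphill than the forecast of close to thermoneutral.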